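`O=[C:7]=[CH:8]F.C1CO[CH:6]=[CH:3]C1`

The bonds to be made and broken run between the four labelled carbons C3, C6, C7 and C8 of `O=[C:7]=[CH:8]F.C1CO[CH:6]=[CH:3]C1>>O=[C:7]1[C@H:8](F)[C@H:3]2CCCO[C@@H:6]12`. As drawn, from left to right, this step is a [2+2] cycloaddition of a ketene with an alkene to a cyclobutanone. The ketene `O=[C:7]=[CH:8]F` has two carbons joined by a double bond. C7 is its central carbon: it carries the oxygen through a second double bond and bears no hydrogen. C8 is its terminal carbon and bears one fluorine and one hydrogen. The alkene `C1CO[CH:6]=[CH:3]C1` is a six-membered ring of five carbons and one oxygen, and its double bond joins C6 and C3. C6 bears one hydrogen and is bonded directly to the ring oxygen. C3 bears one hydrogen and is bonded to a ring methylene group, the start of a chain of three methylene groups that runs round to the oxygen. Two bonds form between the molecules. C8-C3 forms between the fluorine-bearing ketene carbon and the alkene carbon attached to the methylene chain. C7-C6 forms between the central ketene carbon and the alkene carbon attached to the ring oxygen. C8-C7 drops to a single bond, and C6-C3 drops to a single bond. The carbon-oxygen double bond at C7 stands on both sides of the arrow. New in the product `O=[C:7]1[C@H:8](F)[C@H:3]2CCCO[C@@H:6]12` is a four-membered ring of C7, C8, C3 and C6, which shares C6-C3 with the six-membered ring. C7 is now a ring ketone carbon, and C8 keeps its fluorine and hydrogen. Each of C8, C3 and C6 is drawn with a defined configuration. On geometries from B3LYP-D3(BJ)/def2-SVP throughout: electronic energies in the gas phase, with barriers from the separated molecules. Between B3LYP-D3(BJ)/def2-SVP and B3LYP-D3(BJ)/def2-TZVP this step's barrier moves by +5.0 kcal/mol: from 13.3 kcal/mol to 18.3 kcal/mol. Of its class 87 steps are computed alike: for them that move has a median of +2.9 kcal/mol, and eight of ten lie between +2.0 kcal/mol and +4.0 kcal/mol: this step lies over the upper end of that span. A next step of this class computed alike: its barrier at B3LYP-D3(BJ)/def2-SVP plus the class's median, give or take 1.1 kcal/mol, is what to expect at B3LYP-D3(BJ)/def2-TZVP: it held in eight of ten or more of these steps. This step's own sum, 16.2 kcal/mol, misses its barrier at B3LYP-D3(BJ)/def2-TZVP by 2.1 kcal/mol: more than the allowance; without the median added the miss is 5.0 kcal/mol; this step is itself among the 87 steps counted.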